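`C/[CH:2]=[N:8]\[CH:4]=[C:1](/C)C(N)O`

A methyl group and a carbon bearing an amino and a hydroxyl group sit on C1, one hydrogen sits on C4, and a methyl group sits on C2, next to N8, in the step `C/[CH:2]=[N:8]\[CH:4]=[C:1](/C)C(N)O>>C/[CH:2]=[N+:8]1\[CH-:4][C@:1]1(C)[C@H](N)O`. This step is classed by the bonds that change in it: a carbon-nitrogen bond forms and a carbon-carbon double bond becomes a single bond; the other members are steps that start from one molecule, taken from a public data set and computed anew, that share this pattern. The class takes in which changing bonds share an atom and leaves out all else in a structure; in size the members go up to 10 non-hydrogen atoms.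

What does the reactant look like along its chain? It is an uncharged open chain, `C/[CH:2]=[N:8]\[CH:4]=[C:1](/C)C(N)O`. C2 is joined to N8 by a double bond, N8 to C4 by a single bond, and C4 to C1 by a double bond. N8 carries two carbons and nothing else.

Which bonds change between these atoms? C1-N8 forms, linking two atoms that have C4 between them in the reactant. C1-C4 drops to a single bond.

What is new in the product, `C/[CH:2]=[N+:8]1\[CH-:4][C@:1]1(C)[C@H](N)O`? It holds a three-membered ring of one nitrogen and two carbons. N8 now bears a positive formal charge and C4, with its one hydrogen, a negative one. C1 bears four single bonds and is drawn as a stereocentre, as is the neighbouring carbon with the amino and hydroxyl groups.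

Barriers from the minimum at the reactant end of the path, in electronic energy, in the gas phase, on geometries optimised at B3LYP-D3(BJ)/def2-SVP.

+2.8 kcal/mol: by so much this step's barrier moves from B3LYP-D3(BJ)/def2-SVP, 64.5 kcal/mol, to ωB97M-V/def2-TZVP, 67.3 kcal/mol. Of its class 96 steps are computed alike: for them that move has a median of -0.5 kcal/mol, and eight of ten lie between -3.4 kcal/mol and +2.8 kcal/mol: this step lies at the upper edge of that span. A small median move, -0.5 kcal/mol: the allowance is what to mind; take the barrier at B3LYP-D3(BJ)/def2-SVP of a next step computed alike and add the median of its class; the barrier at ωB97M-V/def2-TZVP should lie within 3.3 kcal/mol of that: eight of ten or more of the counted steps lay inside. Taken as it is, this step's barrier at B3LYP-D3(BJ)/def2-SVP misses the one at ωB97M-V/def2-TZVP by 2.8 kcal/mol; with the median added it reads 64.0 kcal/mol and misses by 3.3 kcal/mol: within the allowance; for this one step adding the median widens the miss. The 96 steps counted include this step.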